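Which bonds have to be made and broken here, and between which named atoms? Look at the reaction as drawn: `COC(=O)c1ccc([CH2:4][CH2:7][S@:5](C)=[O:1])cc1>>COC(=O)c1ccc([CH:4]=[CH2:7])cc1.C[S:5][OH:1]`.

The step drawn here, read from left to right, is a sulfoxide syn elimination.

You need one bond made, H4-O1, and two bonds broken, H4-C4 and C7-S5. Now, what does the reactant hold? A six-membered benzene ring carries two groups para to each other. One is a methyl ester, attached to the ring through its carbonyl carbon. The other is a two-carbon chain made of C4 and C7. C4 is bonded directly to the ring, and besides the ring and C7 it bears two hydrogens, one of which is H4. C7 also bears two hydrogens, and its fourth bond goes to S5.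

What sits on S5? As drawn, it has three groups: C7, a methyl group, and O1, joined to it by a double bond. The sulfur is drawn with a defined configuration. O1 bears nothing else, and it has no hydrogen in the reactant.

Where do the two broken bonds lie? They lie on neighbouring carbons: H4-C4 on the carbon attached to the ring, and C7-S5 on the carbon next to it. Which atom takes H4? O1 does, an atom of the sulfoxide group and not of the chain. The methyl group on S5, the ring and the ester group keep all their bonds as drawn.

So what comes out? There are two molecules. C4-C7 rises to a double bond, which gives the ring a vinyl group, with C4 now bearing one hydrogen and C7 two. In the second molecule, S5-O1 drops to a single bond; S5 bears its methyl group and O1, and O1 bears the former H4.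

In this class one molecule passes through the saddle point; level, geometries and harmonic frequencies: B3LYP-D3(BJ)/def2-SVP; an ideal gas, 298.15 K, 1 atm; barriers count from the reactant at its lowest located minimum. Added here are the changes in zero-point energy and thermal enthalpy and the entropy term, which is minus the temperature times the change in entropy. This reaction's barrier: 22.8 kcal/mol in electronic energy, 18.8 kcal/mol in free energy; the correction is -4.0 kcal/mol. Over 66 counted reactions of the class: a median of -4.0 kcal/mol, -4.8 kcal/mol to -3.1 kcal/mol for four in five; here it lies inside that range. What to try on a further reaction of the class: take off 4.0 kcal/mol, allow a margin of 0.9 kcal/mol; at least four cases in five stayed inside that. 22.8 kcal/mol less 4.0 kcal/mol leaves 18.8 kcal/mol; computed: 18.8 kcal/mol; the gap, 0.0 kcal/mol, lies inside the margin.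

How often such an estimate holds was counted on some computed cases of the class; for further cases it may hold less often.

With the geometries unchanged, a better level, ωB97M-V/def2-TZVP, gives this step an electronic barrier of 33.8 kcal/mol.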